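At the reactant end of the path, before any bond has started to change, there are two molecules of one compound, a ketene that carries two chlorine atoms on its terminal carbon. The labels on the reacting atoms give the two molecules different parts: `O=[C:1]=[C:9](Cl)Cl.ClC(Cl)=[C:8]=[O:4]>>O=[C:1]1[C:9](Cl)(Cl)[C:8](=C(Cl)Cl)[O:4]1`. As drawn, from left to right, this step is a [2+2] cycloaddition of two ketenes to a 4-alkylidene beta-lactone (the diketene type).

One molecule, `O=[C:1]=[C:9](Cl)Cl`, reacts through its carbon-carbon double bond. In it, C1 is the central ketene carbon, with an oxygen doubly bonded to it, and C9 is the terminal carbon, which bears two chlorines. The other molecule, `ClC(Cl)=[C:8]=[O:4]`, reacts through its carbon-oxygen double bond. In it, C8 is the central ketene carbon and O4 is the oxygen. Its terminal carbon bears two chlorines as well, carries no label and keeps its double bond to C8 in the product. The four reacting atoms are thus two central ketene carbons, one terminal carbon and one oxygen.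

Two bonds form. C9-C8 is a new carbon-carbon bond, which joins the chlorine-bearing terminal carbon of one molecule to the central carbon of the other. C1-O4 is a new carbon-oxygen bond, which joins the central carbon of the one molecule to the oxygen of the other. Two double bonds change as well: C9-C1 drops to a single bond, and C8-O4 drops to a single bond. Every atom of the two reactants is present in the product, `O=[C:1]1[C:9](Cl)(Cl)[C:8](=C(Cl)Cl)[O:4]1`.

That product has a four-membered ring made up of C1, C9, C8 and O4. Going round it, C1 is a carbonyl carbon, whose oxygen stands outside the ring, and with O4 it forms the ester group of the lactone. C9 carries its two chlorines and is bonded to C1 and C8. C8 is bonded to C9 and O4 and bears the dichloromethylidene group outside the ring. O4 carries no further group. The reacting atoms and their neighbours bear only chlorine as a substituent, four chlorines in all, two of them on C9 and two on the terminal carbon attached to C8. The whole system contains no hydrogen.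

Counted from the complex of the two partners, the energies are electronic, at B3LYP-D3(BJ)/def2-SVP in the gas phase; how far a bond has come is measured by the share made of its change in Wiberg bond order from end to end of the path. This step's barrier is 23.2 kcal/mol and its reaction energy -37.1 kcal/mol. The saddle point in numbers: C9-C8 1.94 Å (bond order 0.44) and C1-O4 2.51 Å (bond order 0.08). On the mean the two forming bonds have come 27% of their way at the saddle point; the 251 steps of its class computed alike show a median of 33%, eight of ten between 26% and 44%: this step lies at the lower edge of that span, within a point of its end. These steps split at their median reaction energy, -30.8 kcal/mol: the more downhill half has its saddle points at a median of 28%, the other half at 39%: in this class the bonds have come less far at the saddle points of the more downhill steps; this step is of the more downhill half. Its class beside two others computed alike, in the order of their median reaction energies; each gives that median and the median of how far the bonds have come at the saddle points: 67 steps of the kind a diimide reduction of an alkyne: -89.5 kcal/mol, 15%; this step's own class, 251 steps: -30.8 kcal/mol, 33%; 509 steps of the kind a Cope rearrangement: -2.0 kcal/mol, 49%. Of every 100 steps of this step's class 97 have the bond in C9-C8's place further along at the saddle point, 0 the one in C1-O4's place, and in 3 the two are level or no call can be made; in this step C9-C8 is the further along. A next step of this step's class has 11 points to allow for around the class's median: eight of ten or more of its steps keep within that; less far the more downhill that next step is.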